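I start from the reaction as drawn: `C/[N+:8]([O-:4])=[CH:1]/c1cccc(C#N)c1.C[C:2]1=[CH:6]C1>>C[N:8]1[O:4][C@:2]2(C)C[C@@H:6]2[C@@H:1]1c1cccc(C#N)c1`. Two bonds have to be made, C1-C6 and O4-C2. C1-N8 drops to a single bond. C6-C2 drops to a single bond. C1 carries the cyano-substituted benzene ring and a hydrogen, and N8 carries a methyl group. C2 carries the other methyl group, C6 carries a hydrogen, and both stand in a three-membered ring. The step drawn here, read from left to right, is a 1,3-dipolar cycloaddition of a nitrone to an alkene. The group on the reacting carbon of the ring sits under the dipole's middle atom, and the ring that holds the reacting double bond points away from that atom. At the saddle point the reacting atoms form a ring of five atoms: C1, N8, O4, C2 and C6.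

The saddle point and the minima on both sides were optimised at B3LYP-D3(BJ)/def2-SVP. Each of the other levels is a single point on those geometries. I commit to that frame and ask my questions. What does going to each other level do to the barrier? How high is the barrier at each level? What is the reaction energy at each level? One convention comes ahead of any energy: the level is B3LYP-D3(BJ)/def2-SVP in the gas phase, the energies are given in electronic energy and a barrier is counted from the separated molecules, unless something else is named.

I take the shifts now, one level at a time. I begin with the two levels that share one basis set. From B3LYP-D3(BJ)/def2-SVP to B3LYP/6-31G(d)//B3LYP-D3(BJ)/def2-SVP the barrier, counted from the separated molecules, rises by 10.0 kcal/mol; both barriers are in electronic energy in the gas phase. The second of that pair has a different functional. From B3LYP-D3(BJ)/def2-SVP to M06-2X/6-31G(d)//B3LYP-D3(BJ)/def2-SVP the barrier, counted from the separated molecules, rises by 2.5 kcal/mol; both barriers are in electronic energy in the gas phase. I return to the basis set of the geometry's own level, with another functional. From B3LYP-D3(BJ)/def2-SVP to PBE0-D3(BJ)/def2-SVP//B3LYP-D3(BJ)/def2-SVP the barrier, counted from the separated molecules, moves by 0.4 kcal/mol: the two values count as about the same; both barriers are in electronic energy in the gas phase. The last level has a basis set of its own. From B3LYP-D3(BJ)/def2-SVP to ωB97M-V/def2-TZVP//B3LYP-D3(BJ)/def2-SVP the barrier, counted from the separated molecules, rises by 4.7 kcal/mol; both barriers are in electronic energy in the gas phase.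

Shifts done, I write down the barriers themselves, in the same order. The anchor is a 4.6 kcal/mol barrier in electronic energy above the separated molecules at B3LYP-D3(BJ)/def2-SVP in the gas phase. The pair with the shared basis set comes next. The first of that pair gives a 14.6 kcal/mol barrier in electronic energy above the separated molecules at B3LYP/6-31G(d)//B3LYP-D3(BJ)/def2-SVP in the gas phase. Its partner gives a 7.1 kcal/mol barrier in electronic energy above the separated molecules at M06-2X/6-31G(d)//B3LYP-D3(BJ)/def2-SVP in the gas phase. I move on to the level with the anchor's basis set, which gives a 4.2 kcal/mol barrier in electronic energy above the separated molecules at PBE0-D3(BJ)/def2-SVP//B3LYP-D3(BJ)/def2-SVP in the gas phase. Then the level with a basis set of its own gives a 9.3 kcal/mol barrier in electronic energy above the separated molecules at ωB97M-V/def2-TZVP//B3LYP-D3(BJ)/def2-SVP in the gas phase.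

That settles the climb to the saddle point, and the other end of the path remains. In the product, O4 is bonded to C2 and C1 to C6, and C1-N8 and C6-C2 are single bonds. I keep the order of levels. The anchor is a reaction energy of -49.1 kcal/mol in electronic energy between the separate, relaxed molecules of the two sides at B3LYP-D3(BJ)/def2-SVP in the gas phase. The shared pair gives a reaction energy of -42.0 kcal/mol in electronic energy between the separate, relaxed molecules of the two sides at B3LYP/6-31G(d)//B3LYP-D3(BJ)/def2-SVP in the gas phase and a reaction energy of -58.2 kcal/mol in electronic energy between the separate, relaxed molecules of the two sides at M06-2X/6-31G(d)//B3LYP-D3(BJ)/def2-SVP in the gas phase. Then comes a reaction energy of -56.7 kcal/mol in electronic energy between the separate, relaxed molecules of the two sides at PBE0-D3(BJ)/def2-SVP//B3LYP-D3(BJ)/def2-SVP in the gas phase. I close with a reaction energy of -55.4 kcal/mol in electronic energy between the separate, relaxed molecules of the two sides at ωB97M-V/def2-TZVP//B3LYP-D3(BJ)/def2-SVP in the gas phase.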